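Question: how does the four-membered lactam `C[C@@H]1NC(=O)[C@H]1C` come apart into an imine and a ketene, where along the path does the top lie, and how high is it?

Start with what the drawing shows. The labelled reactant is `C[C@@H:6]1[C:3](=O)[NH:7][C@H:4]1C`. Its ring holds four atoms: C6, C3, N7 and C4. C3 carries the carbonyl oxygen and is bonded to N7, which bears a hydrogen. C4 sits between N7 and C6 and carries a methyl group and a hydrogen. C6 sits between C4 and C3 and also carries a methyl group and a hydrogen. The products are the imine `[H]/[N:7]=[CH:4]\C` and the ketene `C[CH:6]=[C:3]=O`. To get there, C4-C6 breaks and N7-C3 breaks. In the drawn products C6-C3 rises to a double bond, and C4-N7 rises to a double bond. The reacting atoms are the four ring atoms themselves.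

What would one expect from these structures alone? The forecaster reasoned that the two ring bonds could not yield at the same moment. It reasoned that stretching C4-C6 while N7-C3 is still whole would leave negative charge on C6 next to the carbonyl group and positive charge on C4 next to the nitrogen lone pair. Stretching the amide bond first would, in the forecaster's view, put charge on atoms that lack such support. The forecaster therefore expected C4-C6 to go before N7-C3, and it expected one saddle point on a path with two distinguishable stages. The forecaster judged that giving up an amide bond and a ring carbon-carbon bond for a ketene should be costly, and it guessed a barrier on that ground. The forecaster thought the products should lie above the reactant, so that the transition state would come late.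

Now follow the computed path from the reactant end. Two conventions are needed beforehand. On energies: unless something else is named, an energy here is an electronic energy at B3LYP-D3(BJ)/def2-SVP in the gas phase, and a barrier is counted from the minimum at the reactant end of the path. On the electronic descriptors: charges are IAO charges and bond orders are Wiberg bond orders in the IAO basis.

Look at the two ring bonds near the start of the stretch: at 1% of the stretch of the path in which the bonds change the electronic energy at B3LYP-D3(BJ)/def2-SVP in the gas phase is 15.9 kcal/mol above the minimum at the reactant end of the path, with C4-C6 at 1.59 Å (bond order 0.94), N7-C3 at 1.40 Å (1.10).

The next thing to locate is the top of the path. The transition state comes at 64% of the stretch of the path in which the bonds change. The ring there looks as follows: at 64% of the stretch of the path in which the bonds change the electronic energy at B3LYP-D3(BJ)/def2-SVP in the gas phase is 63.3 kcal/mol above the minimum at the reactant end of the path, with C4-C6 at 2.56 Å (bond order 0.27), N7-C3 at 1.60 Å (0.70). The climb from the lactam comes out as a barrier in electronic energy above the minimum at the reactant end of the path at B3LYP-D3(BJ)/def2-SVP in the gas phase that comes to 63.3 kcal/mol. Single-point energies on the same geometries yield a barrier in electronic energy above the minimum at the reactant end of the path at ωB97M-V/def2-TZVP//B3LYP-D3(BJ)/def2-SVP in the gas phase that comes to 67.4 kcal/mol. As to the height, the blind forecast of 50.0 kcal/mol for the barrier in electronic energy above the minimum at the reactant end of the path at B3LYP-D3(BJ)/def2-SVP in the gas phase lies 13.3 kcal/mol under the calculated value.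

Where does the saddle point stand among the bond changes? The blind forecast that the transition state would be late does not hold: judged by how far the bond changes have come, the transition state is central.

How do the two breaking bonds compare at the top? In the calculation, at the transition state, C4-C6 is further along than N7-C3. The midpoints of the two changes are also available: C4-C6 is half changed at 53% of the stretch of the path in which the bonds change, and N7-C3 is half changed at 70% of that stretch. Concerning the sequence over the whole path, the blind forecast that C4-C6 would change before N7-C3 along the path has the numbers leaning in its favour: they put C4-C6 ahead, though not by enough on every measure for a firm call.

On the number of stages: the forecast that the path would run in two stages does not hold: the path runs in one stage.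

Finally, look at the two fragments near the product end of the stretch, where at 98% of the stretch of the path in which the bonds change the electronic energy at B3LYP-D3(BJ)/def2-SVP in the gas phase is 47.9 kcal/mol above the minimum at the reactant end of the path, with C4-C6 at 2.92 Å (bond order 0.01), N7-C3 at 2.23 Å (0.13).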